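In the reactant `[H]/N=C([N:5]=C)/[CH:2]=[CH:9]/C` a central carbon carries three groups: an imine nitrogen with its hydrogen, the nitrogen N5, and the carbon C2. N5 is doubly bonded to a terminal methylene group. C2 is doubly bonded to C9, and C9 bears a methyl group and one hydrogen. The four atoms N5, the central carbon, C2 and C9 are bonded in this sequence as an open chain. In the product `[H]/N=C1\[N+:5](=C)[C@H:9](C)[CH-:2]1` the two ends of this chain are joined, and the drawn molecule contains a ring of four atoms. The bond C9-N5 forms, and nothing breaks. The bond C2-C9 drops to a single bond. As drawn, N5 keeps its double bond to the methylene group and takes a formal positive charge, while C2 takes a formal negative charge.

From the structures alone, the forecaster reasoned that closing so small a ring would demand severe compression of angles and a twisting of the conjugated chain. It reasoned further that a pair of opposite charges would have to be created with only weak delocalisation of the negative one to offset it. The lone pair on N5 was thought to be a reluctant nucleophile, since the forecaster pictured it as already engaged with its neighbours. On all these counts the barrier was expected to be costly. The forecaster judged the product to lie strongly above the reactant and expected the charges to separate only as the new bond nears completion, so the transition state should look like the closed ring. The forecaster argued that no proton transfer or second bond event could intervene, so the path should show no intermediate feature.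

Following the path requires two conventions. For the energies, energies are given in electronic energy at B3LYP-D3(BJ)/def2-SVP in the gas phase, unless something else is named, and a barrier is counted from the minimum at the reactant end of the path. For the bonding, the bond orders are of Wiberg's kind, in the IAO basis and the charges are IAO charges.

The quantity to watch from the reactant end is the separation of N5 and C9. In the calculation, 26% into the stretch of the path in which the bonds change, the electronic energy at B3LYP-D3(BJ)/def2-SVP in the gas phase stands at 38.9 kcal/mol above the minimum at the reactant end of the path; C9-N5 is 2.23 Å long (bond order 0.11). The next place to look is the top of the profile, again at the same pair of atoms: 69% into that stretch the energy stands at 55.8 kcal/mol; C9-N5 is 1.82 Å long (bond order 0.58). The climb comes out as a 55.8 kcal/mol barrier in electronic energy above the minimum at the reactant end of the path at B3LYP-D3(BJ)/def2-SVP in the gas phase. A single-point energy on the same geometries yields a 59.4 kcal/mol barrier in electronic energy above the minimum at the reactant end of the path at ωB97M-V/def2-TZVP//B3LYP-D3(BJ)/def2-SVP in the gas phase. On the height, the blind forecast of 45.0 kcal/mol for the barrier in electronic energy above the minimum at the reactant end of the path at B3LYP-D3(BJ)/def2-SVP in the gas phase lies 10.8 kcal/mol under the calculated value. As to where the saddle point lies, the blind forecast that the transition state would be late holds: judged by how far the bond changes have come, the transition state is late. The forecast that the path would run in one stage holds: along the path the bonds change in one stage.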